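We start with the bonds that have to be made and broken, and here is the step as drawn: `C/[N+:4]([CH2-:9])=[CH:6]/C#N.CO[C:1](C)=[CH2:8]>>CO[C@@:1]1(C)[C@H:6](C#N)[N:4](C)[CH2:9][CH2:8]1`. Two bonds form, C6-C1 and C9-C8. And what breaks? Read the two sides and you find that no atom loses a partner, while C1-C8 and N4-C6 each drop to a single bond. As drawn, from left to right, this step is a 1,3-dipolar cycloaddition of an azomethine ylide to an alkene.

Now see who carries what. C1 bears the methoxy group and a methyl group, and C8 is a methylene end. C6 bears the cyano group, C9 is a methylene end, and N4, between C6 and C9, carries a methyl group. C1 is joined to C6 in the product and C8 to C9, so a five-membered ring closes.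

The saddle point, exo in shape, and the minima on both sides were optimised at B3LYP-D3(BJ)/def2-SVP. Every other level you meet in this case is a single point on those structures. What do you want to know? How high is the barrier at each level, what is the reaction energy at each, and how far apart do the levels put them?

One convention comes ahead of any energy: what follows is electronic energy at B3LYP-D3(BJ)/def2-SVP in the gas phase, with each barrier counted from the separated molecules, wherever nothing else is named. The optimising level itself opens the list, with a barrier that comes to 2.6 kcal/mol in electronic energy above the separated molecules at B3LYP-D3(BJ)/def2-SVP in the gas phase. Next comes a barrier that comes to 12.6 kcal/mol in electronic energy above the separated molecules at B3LYP/def2-SVP//B3LYP-D3(BJ)/def2-SVP in the gas phase. Turn to another functional and another basis set, and you read a barrier that comes to 8.5 kcal/mol in electronic energy above the separated molecules at ωB97X-D/def2-TZVP//B3LYP-D3(BJ)/def2-SVP in the gas phase.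

And the reaction energies? The optimising level has a reaction energy of -50.5 kcal/mol in electronic energy between the separate, relaxed molecules of the two sides at B3LYP-D3(BJ)/def2-SVP in the gas phase. Next stands a reaction energy of -41.8 kcal/mol in electronic energy between the separate, relaxed molecules of the two sides at B3LYP/def2-SVP//B3LYP-D3(BJ)/def2-SVP in the gas phase. The list closes with a reaction energy of -54.6 kcal/mol in electronic energy between the separate, relaxed molecules of the two sides at ωB97X-D/def2-TZVP//B3LYP-D3(BJ)/def2-SVP in the gas phase.

Now the shifts against the geometry's own level. What does the dispersion term do to this barrier? At B3LYP-D3(BJ)/def2-SVP, in electronic energy, the D3(BJ) dispersion term lowers the barrier, counted from the separated molecules, by 10.0 kcal/mol. And the remaining level? In electronic energy in the gas phase, the change from B3LYP-D3(BJ)/def2-SVP to ωB97X-D/def2-TZVP//B3LYP-D3(BJ)/def2-SVP raises the barrier, counted from the separated molecules, by 5.9 kcal/mol. Endo and exo go by the alkene's methyl group here, and not by its ether group.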